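`C[CH2:5]/[C:4](O)=[NH+:6]\[CH2-:1]`

How does the hydrogen H5 get from C5 to the carbanion carbon C1 in `C[CH2:5]/[C:4](O)=[NH+:6]\[CH2-:1]`, and what does the trip cost?

The drawn structures set the task. C1 is a methylene end with a formal negative charge, attached to the positively charged N6. N6 is doubly bonded to C4, which bears a hydroxyl group and C5. C5 carries a methyl group and H5. In the product `C/[CH:5]=[C:4](/O)[NH:6][CH3:1]`, the former H5 sits on C1. C5-H5 breaks and C1-H5 forms. C4-C5 rises to a double bond, C4-N6 drops to a single bond, and both formal charges are gone.

What ring does the transfer pass through? C1, N6, C4, C5 and H5 are the reacting atoms, and at the transition state they form a ring of five atoms.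

Where is H5 at the saddle point? It starts with a C5-H5 distance of 1.11 Å at the reactant end of the path. In the optimised structure, C1-H5 at the transition state, 1.60 Å, is longer than C5-H5, 1.35 Å.

How far has each bond changed there? Here bond orders are Wiberg bond orders in the IAO basis and charges are IAO charges, at B3LYP-D3(BJ)/def2-SVP. By that count, C5-H5 has made 42% of its change in bond order at the transition state, and C1-H5 has made 40% of its change in bond order. The carbon skeleton shows a C4-C5 bond order of 1.22.

Does one event wait for the other? The computed path says that along the path C5-H5 and C1-H5 change together, and the path runs in one stage.

Which motion carries the molecule over the top? The saddle point has a single imaginary frequency of 1330i cm-1, and of the stretching of the two forming and breaking bonds in the imaginary mode, C1-H5 makes up 53%.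

How high is the climb? For what comes now, energies are given in electronic energy at ωB97M-V/def2-TZVP//B3LYP-D3(BJ)/def2-SVP in the gas phase, unless something else is named, and a barrier is counted from the minimum at the reactant end of the path. The calculation finds a barrier in electronic energy above the minimum at the reactant end of the path at ωB97M-V/def2-TZVP//B3LYP-D3(BJ)/def2-SVP in the gas phase that comes to 14.1 kcal/mol.

Where does the step end? The neutral product lies at a reaction energy of -38.3 kcal/mol in electronic energy between the minima at the two ends of the path at ωB97M-V/def2-TZVP//B3LYP-D3(BJ)/def2-SVP in the gas phase.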